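How far have the four bonds around the two moving hydrogens come when this step stands at its saddle point? The reaction as drawn is `CC(=O)OC[C:13]1=[CH:3][CH:7]=[C:10](C)[CH2:6][CH2:9]1.Cl[C:11]#[CH:2]>>CC(=O)OC[c:13]1[cH:3][cH:7][c:10](C)[cH:6][cH:9]1.Cl[CH:11]=[CH2:2]`. As drawn, from left to right, this step is a transfer of two hydrogens from a cyclohexadiene to an alkyne, drawn as one step. In the labels of that drawing, partner A is `CC(=O)OC[C:13]1=[CH:3][CH:7]=[C:10](C)[CH2:6][CH2:9]1`, which bears H9, C3, C6, C7, C9, C10, H6 and C13, and partner B is `[CH:2]#[C:11]Cl`, which bears C2 and C11.

Begin with the structures. The ring of partner A has six carbons. C13 carries a methylene group bearing the acetate ester, and C10 carries a methyl group. The ring double bonds are C13-C3 and C7-C10. The two saturated ring carbons, C6 and C9, are bonded to each other; C6 is also bonded to C10, and C9 to C13. Each of the two carries the hydrogen that leaves. Partner B has chlorine on C11 and a hydrogen on C2. Two bonds must form, H6-C2 and H9-C11, and two must break, H6-C6 and C9-H9. In the drawn product the ring is a benzene ring, and C2-C11 drops to a double bond.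

The drawing leaves several questions open. Do both hydrogens travel in one event, or does one go alone and leave an intermediate behind? Do the two ends of partner B, one with chlorine and one without, take up their hydrogens alike? Which partner gives up charge on the way?

Charges are IAO charges and bond orders are Wiberg bond orders in the IAO basis, at B3LYP-D3(BJ)/def2-SVP. The path runs in one stage. Along the path C9-H9 and H6-C6 change together, and along the path H9-C11 and H6-C2 change together. The saddle point has a single imaginary frequency of 1043i cm-1. Its four reacting bonds show lengths of 1.57 Å for H6-C2 and 1.53 Å for H9-C11 and 1.23 Å for H6-C6 and 1.23 Å for C9-H9 at the transition state. The breaking bonds start from an H6-C6 distance of 1.10 Å at the reactant end of the path and a C9-H9 distance of 1.11 Å. The forming bonds end at an H6-C2 distance of 1.09 Å at the product end of the path and an H9-C11 distance of 1.09 Å.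

How far has each bond come in electronic terms? The bond order of H6-C2 at the transition state, 0.27, and that of H9-C11, 0.29, are about the same, and the bond order of H6-C6 at the transition state, 0.64, and that of C9-H9, 0.63, are about the same. On average the four forming and breaking bonds stand at 31% of their change in bond order at the transition state. At the transition state, H6-C6 and C9-H9 are about equally far along, and H6-C6 and H6-C2 are about equally far along at the transition state. The step has a synchronicity of 0.98 at the transition state. The transition state is early. The ring of partner A at this point has a bond order of 1.67 for C13-C3 at the transition state and a bond order of 1.67 for C7-C10. As for charge, partner A has given up 0.15 e of charge at the transition state, and partner B has taken up 0.15 e of charge at the transition state.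

What remains is the height of this saddle point and the place where the step ends. Unless the sentence names something else, read every energy as free energy (low modes after Grimme, 1 atm) at ωB97M-V/def2-TZVP on geometries from B3LYP-D3(BJ)/def2-SVP in the gas phase and every barrier as measured from the separated molecules. In the calculation, on the geometries optimised at B3LYP-D3(BJ)/def2-SVP, the saddle point's and those of the minima on both sides, the barrier in free energy (low modes after Grimme, 1 atm) above the separated molecules in the gas phase comes to 29.1 kcal/mol at B3LYP-D3(BJ)/def2-SVP, 33.7 kcal/mol at B3LYP-D3(BJ)/def2-TZVP, 31.2 kcal/mol at PBE0-D3(BJ)/def2-TZVP, 35.4 kcal/mol at ωB97X-D/def2-SVP and 41.1 kcal/mol at ωB97M-V/def2-TZVP. With a continuum around the molecules, the barrier, counted from the separated molecules, moves by 0.9 kcal/mol on the way from the gas phase into the SMD (solvation model based on density) continuum model of acetonitrile, at B3LYP-D3(BJ)/def2-SVP, in electronic energy: the two values count as about the same. The step closes with a reaction energy that comes to -55.6 kcal/mol between the separate, relaxed molecules of the two sides, in free energy (low modes after Grimme, 1 atm) at ωB97M-V/def2-TZVP//B3LYP-D3(BJ)/def2-SVP in the gas phase.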